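Let us stand at the board and read the drawing. In `COC(=O)[N-:2][N+:7](C)=[CH2:4]` the atom N2 carries the methoxycarbonyl group and a formal negative charge. Its neighbour N7 carries a methyl group and a formal positive charge, and N7 is double-bonded to C4, a methylene end with two hydrogens. In `CS[C:9]#[CH:3]` the atom C9 carries the methylthio group, C3 carries one hydrogen, and a triple bond joins the two carbons. The whole step, as we write it across the board, is `COC(=O)[N-:2][N+:7](C)=[CH2:4].CS[C:9]#[CH:3]>>COC(=O)[N:2]1[N:7](C)[CH2:4][CH:3]=[C:9]1SC`. As drawn, from left to right, this step is a 1,3-dipolar cycloaddition of an azomethine imine to an alkyne.

Now we read off what has to change. C4 pairs with C3, the carbon that bears the hydrogen, and N2 pairs with C9, the carbon that bears the sulfur. Two bonds form, C4-C3 and N2-C9. C4-N7 drops to a single bond, and C3-C9, triple in the alkyne, is drawn double in the product. The product `COC(=O)[N:2]1[C:9](SC)=[CH:3][CH2:4][N:7]1C` holds a five-membered ring. Walking round it we meet N2, N7, C4, C3 and C9, and neither nitrogen carries a formal charge any more.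

We take the open questions one at a time, along the path from the reactant end to the product end. Bond orders are Wiberg bond orders in the IAO basis. One convention goes on the board before any energy: the level is B3LYP-D3(BJ)/def2-SVP in the gas phase, the energies are given in electronic energy and a barrier is counted from the complex of the two partners, unless something else is named.

Where on the way does the transition state lie? The transition state lies at 26% of the stretch of the path in which the bonds change. Our eyes go to the atom pairs C4 and C3, N2 and C9. Once 26% of the stretch of the path in which the bonds change lies behind, the electronic energy at B3LYP-D3(BJ)/def2-SVP in the gas phase has come to 10.1 kcal/mol above the complex of the two partners; C4-C3 measures 2.13 Å (bond order 0.35), N2-C9 measures 2.63 Å (0.15).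

How high is the climb? The climb comes out as a barrier that comes to 10.1 kcal/mol above the complex of the two partners, in electronic energy at B3LYP-D3(BJ)/def2-SVP in the gas phase. Beside it we set a barrier that comes to 14.5 kcal/mol above the complex of the two partners, in electronic energy at ωB97M-V/def2-TZVP//B3LYP-D3(BJ)/def2-SVP in the gas phase.

Which of the two new bonds has come further at the transition state? C4-C3 is further along than N2-C9 at the transition state. And how far have the two come on average? The two forming bonds have made 24% of their change in bond order at the transition state, on average: by that measure (under 40% early, over 60% late) it is early; where it lies on the way, in per cent of the stretch, is another measure.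

Do C4-C3 and N2-C9 change together, or one after the other? Along the path N2-C9 lags behind C4-C3. C4-C3 reaches half of its change at 34% of the stretch of the path in which the bonds change, and N2-C9 reaches half of its change at 68% of that stretch.

We go on along the path and look again at C4-C3 and N2-C9. Once 99% of the stretch of the path in which the bonds change lies behind, the electronic energy at B3LYP-D3(BJ)/def2-SVP in the gas phase has come to 42.1 kcal/mol below the complex of the two partners; C4-C3 measures 1.52 Å (bond order 1.00), N2-C9 measures 1.57 Å (0.93). From the point at 99% of that stretch the energy has 12.1 kcal/mol yet to fall to the minimum at the product end of the path. The calculation gives a reaction energy of -54.2 kcal/mol between the minima at the two ends of the path, in electronic energy at B3LYP-D3(BJ)/def2-SVP in the gas phase.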